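Exam question: which bonds have to be made and broken in `O=[CH:2][C@@:5]1(CO)[NH:3][CH2:9]1>>[H]/[N:3]=[C:5](/CO)[CH2:9][CH:2]=O`, and what barrier does that step have? Sorted by what happens to the bonds, this step stands with steps that start from one molecule, from two public data sets, recomputed alike, in which likewise a carbon-carbon bond forms, a carbon-carbon bond breaks, a carbon-nitrogen bond breaks and a carbon-nitrogen single bond becomes a double bond. The class takes in which changing bonds share an atom and leaves out all else in a structure; in size the members go up to 10 non-hydrogen atoms.

C9-C2 has to form, C5-C2 and C9-N3 have to break, and C5-N3 rises to a double bond. The reactant is an aziridine, a three-membered ring of N3, C5 and C9. N3 bears one hydrogen and C9 bears two. C5 is the quaternary ring carbon, drawn as a stereocentre, and it carries two substituents outside the ring: a hydroxymethyl group and the formyl group whose carbon is C2. C2 bears one hydrogen and a double bond to oxygen. At the saddle point the reacting atoms form a ring of four atoms. The product is an open chain. New in it is the bond C9-C2: C9 is now a methylene group between C5 and the formyl carbon C2. New too is the double bond C5-N3: N3 is an imine nitrogen bearing one hydrogen, and C5 bears C9 and the hydroxymethyl group and is no longer a stereocentre.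

Counted from the minimum at the reactant end of the path: electronic energies, gas phase, geometries from B3LYP-D3(BJ)/def2-SVP throughout. The barrier of this step: 79.8 kcal/mol at B3LYP-D3(BJ)/def2-SVP; 79.5 kcal/mol at ωB97M-V/def2-TZVP; the move, -0.3 kcal/mol. The 162 steps of its class computed alike show +2.0 kcal/mol in the median for that change, eight of ten between -2.4 kcal/mol and +4.5 kcal/mol: this step lies inside that span. A median move of +2.0 kcal/mol is less than the scatter around it: the allowance counts for more than the median; for a next step computed alike expect the barrier at ωB97M-V/def2-TZVP within 4.4 kcal/mol of its barrier at B3LYP-D3(BJ)/def2-SVP plus the class's median: eight of ten or more of the counted steps lay inside. With nothing added this step's barriers at B3LYP-D3(BJ)/def2-SVP and at ωB97M-V/def2-TZVP lie 0.3 kcal/mol apart; the sum with the median, 81.8 kcal/mol, is 2.3 kcal/mol off, within the allowance; on this step the median added makes the miss larger, not smaller. This step is itself among the 162 steps counted.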